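`CC[C:7](C)=[C:8]=O.CCC[CH:5]=[O:6]`

Two bonds form: C7-C5 and C8-O6. C7-C8 drops to a single bond. C5-O6 drops to a single bond. Now the partners. In `CC[C:7](C)=[C:8]=O`, C7 carries a methyl group and an ethyl group, and C8 stands between C7 and an oxygen atom. In `CCC[CH:5]=[O:6]`, C5 carries a propyl chain and a hydrogen, and it is double-bonded to O6. Joining C7 to C5 and C8 to O6 closes a ring. In `CCC[C@@H:5]1[C@:7](C)(CC)[C:8](=O)[O:6]1` that ring holds four atoms: C5, C7, C8 and O6. C8 keeps its outer oxygen as a carbonyl group.

The saddle point and the minima on both sides were optimised at B3LYP-D3(BJ)/def2-SVP. Every other level here is a single point on those structures. I set out my questions now. How high is the barrier at the level of the structures? What does a change of level do to that number? How much energy lies between the two sides?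

What follows is electronic energy at B3LYP-D3(BJ)/def2-SVP in the gas phase wherever nothing else is named, with each barrier counted from the separated molecules.

I take the shifts one at a time. The basis set comes up for change at the start. Going from B3LYP-D3(BJ)/def2-SVP to B3LYP-D3(BJ)/def2-TZVP//B3LYP-D3(BJ)/def2-SVP, in electronic energy in the gas phase, raises the barrier, counted from the separated molecules, by 3.6 kcal/mol. Next I change the functional and stay with that basis set. Going from B3LYP-D3(BJ)/def2-SVP to ωB97X-D/def2-TZVP//B3LYP-D3(BJ)/def2-SVP, in electronic energy in the gas phase, raises the barrier, counted from the separated molecules, by 6.0 kcal/mol. One level remains, and it carries another basis set. Going from B3LYP-D3(BJ)/def2-SVP to B3LYP/6-31G(d)//B3LYP-D3(BJ)/def2-SVP, in electronic energy in the gas phase, raises the barrier, counted from the separated molecules, by 7.0 kcal/mol (this shift includes the effect of dropping the dispersion correction).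

I turn to the barriers themselves, in the same order, starting from the level of the structures. For this ring closure the calculation gives a barrier in electronic energy above the separated molecules at B3LYP-D3(BJ)/def2-SVP in the gas phase that comes to 22.3 kcal/mol. Next I write down a barrier in electronic energy above the separated molecules at B3LYP-D3(BJ)/def2-TZVP//B3LYP-D3(BJ)/def2-SVP in the gas phase that comes to 25.9 kcal/mol. After it I note a barrier in electronic energy above the separated molecules at ωB97X-D/def2-TZVP//B3LYP-D3(BJ)/def2-SVP in the gas phase that comes to 28.3 kcal/mol. My last entry is a barrier in electronic energy above the separated molecules at B3LYP/6-31G(d)//B3LYP-D3(BJ)/def2-SVP in the gas phase that comes to 29.3 kcal/mol.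

Now the two sides of the reaction, in that order again. The computed starting value is a reaction energy of -34.1 kcal/mol in electronic energy between the separate, relaxed molecules of the two sides at B3LYP-D3(BJ)/def2-SVP in the gas phase. Next I write down a reaction energy of -27.9 kcal/mol in electronic energy between the separate, relaxed molecules of the two sides at B3LYP-D3(BJ)/def2-TZVP//B3LYP-D3(BJ)/def2-SVP in the gas phase. After it I note a reaction energy of -34.6 kcal/mol in electronic energy between the separate, relaxed molecules of the two sides at ωB97X-D/def2-TZVP//B3LYP-D3(BJ)/def2-SVP in the gas phase. My last entry is a reaction energy of -28.0 kcal/mol in electronic energy between the separate, relaxed molecules of the two sides at B3LYP/6-31G(d)//B3LYP-D3(BJ)/def2-SVP in the gas phase.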